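Start with the drawing, and keep your pencil on the reacting atoms: `COC(=O)C[NH2+:8][BH3-:7].C/[CH:6]=[N:4]/C>>COC(=O)C[NH:8][BH2:7].C[CH2:6][NH:4]C`. Look at the left side. One molecule is the amine borane, `COC(=O)C[NH2+:8][BH3-:7]`. B7 and N8 are bonded to each other, with a formal minus charge on B7 and a formal plus charge on N8. N8 carries H8 and one further hydrogen, and it is also joined to a methylene carbon, which leads on to a methyl ester group. B7 carries H7 and two further hydrogens. The other molecule is the imine, `C/[CH:6]=[N:4]/C`. C6 and N4 share a double bond. C6 carries a methyl group and one hydrogen, and N4 carries a methyl group.

The step drawn here, read from left to right, is a transfer of two hydrogens from an amine borane to an imine.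

Now compare the right side, `COC(=O)C[NH:8][BH2:7]` and `C[CH2:6][NH:4]C`. H8 leaves N8 and ends on N4. H7 leaves B7 and ends on C6. So two bonds form, H8-N4 and H7-C6, and two break, H8-N8 and B7-H7. Every one of these four bonds runs to H8 or to H7. You can see that the two hydrogens start on neighbouring atoms, B7 and N8, and end on neighbouring atoms, C6 and N4. C6-N4 drops to a single bond. On the right, N8 keeps its methylene carbon and one hydrogen, and B7 keeps two hydrogens and stays bonded to N8. The ester group takes part in none of these changes.

Now you follow the path from the reactant end, and for that you need two conventions. What follows is electronic energy at B3LYP-D3(BJ)/def2-SVP in the gas phase wherever nothing else is named, with each barrier counted from the complex of the two partners. Bond orders are Wiberg bond orders in the IAO basis.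

Take H8 and H7, the two hydrogens that have to move. In the calculation, 4% into the stretch of the path in which the bonds change, the electronic energy at B3LYP-D3(BJ)/def2-SVP in the gas phase stands at 13.5 kcal/mol above the complex of the two partners; H8-N4 is 1.61 Å long (bond order 0.16), H7-C6 is 2.07 Å long (0.05), H8-N8 is 1.06 Å long (0.73), B7-H7 is 1.23 Å long (0.91).

Where does the transition state lie? The transition state lies at 40% of the stretch of the path in which the bonds change. How high does it stand? The calculation finds a barrier in electronic energy above the complex of the two partners at B3LYP-D3(BJ)/def2-SVP in the gas phase that comes to 22.1 kcal/mol. Beside that stands a barrier in electronic energy above the complex of the two partners at ωB97M-V/def2-TZVP//B3LYP-D3(BJ)/def2-SVP in the gas phase that comes to 25.8 kcal/mol. How far have the four bonds come there? The four forming and breaking bonds have made 37% of their change in bond order at the transition state, on average: by that measure (under 40% early, over 60% late) it is early; where it lies on the way, in per cent of the stretch, is another measure. At H8, H8-N4 and H8-N8 are about equally far along at the transition state. At H7, B7-H7 and H7-C6 are about equally far along at the transition state. Along the path the bonds change in one stage.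

Look at N4 and C6 now, the atoms that take up H8 and H7. On the computed path, 76% into the stretch of the path in which the bonds change, the electronic energy at B3LYP-D3(BJ)/def2-SVP in the gas phase stands at 0.6 kcal/mol below the complex of the two partners; H8-N4 is 1.02 Å long (bond order 0.84), H7-C6 is 1.14 Å long (0.79), H8-N8 is 1.78 Å long (0.07), B7-H7 is 1.74 Å long (0.14). At 76% of that stretch the path is not yet at its end: the energy there lies 15.6 kcal/mol above the minimum at the product end of the path. The calculation gives a -16.2 kcal/mol reaction energy in electronic energy between the minima at the two ends of the path at B3LYP-D3(BJ)/def2-SVP in the gas phase.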